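`C[S@+:3]([CH2-:8])[CH2:6][CH:2](c1ccco1)c1ccco1`

Notes to self on this sulfur ylide. C2 carries two furan rings, each joined through the ring carbon next to oxygen, along with H2 and the methylene carbon C6. C6 is bonded to S3, the positively charged sulfur, which also holds a methyl group and the negatively charged methylene carbon C8. The step as drawn is `C[S@+:3]([CH2-:8])[CH2:6][CH:2](c1ccco1)c1ccco1>>C[S:3][CH3:8].c1coc([C:2](c2ccco2)=[CH2:6])c1`. As drawn, from left to right, this step is an alpha',beta elimination of a free sulfonium ylide over five centres, the ylide carbon taking the beta hydrogen, giving an alkene and a sulfide.

On the left is one molecule, `[CH2-:8][S@@+:3](C)[CH2:6][CH:2](c1ccco1)c1ccco1`, neutral overall, with its two formal charges on the neighbouring atoms S3 and C8. On the right are two molecules with no formal charges. The sulfide is dimethyl sulfide, `C[S:3][CH3:8]`: S3 with its original methyl group and with C8, which now has three hydrogens, its own two plus the former H2. The alkene is `[CH2:6]=[C:2](c1ccco1)c1ccco1`, an ethene with both furan rings on C2 and a methylene end at C6.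

One bond forms and two break: H2-C8 is new, while H2-C2 and C6-S3 are gone. H2 passes from C2 to C8. C2-C6 rises to a double bond. In the drawing, C8 and H2 are joined through S3, C6 and C2, and the new H2-C8 bond links the two ends of that chain. S3 is drawn with a defined configuration and bears three different carbon groups; in the sulfide it bears two identical methyl groups. C2 is no stereocentre on the left, its two furan rings being identical.

Electronic energies in the gas phase are used throughout; one set of geometries, optimised at B3LYP-D3(BJ)/def2-SVP, serves both levels; by reaction energy is meant the difference between the separate, relaxed molecules of the two sides. For this step the calculation gives a reaction energy of -40.3 kcal/mol at B3LYP-D3(BJ)/def2-SVP and of -38.4 kcal/mol at B3LYP-D3(BJ)/def2-TZVP: a shift of +1.9 kcal/mol. For this class (50 counted steps), the median shift is +2.0 kcal/mol, with eight of ten between +0.7 kcal/mol and +2.6 kcal/mol; among those counted, this step lies inside that span. On a further step of the class, the estimate of the reaction energy at B3LYP-D3(BJ)/def2-TZVP is the value at B3LYP-D3(BJ)/def2-SVP plus 2.0 kcal/mol; the margin is 1.3 kcal/mol (how far the span above reaches from its median); the margin is on the shift between the two levels alone, not on how accurate either level is. On this step: -40.3 kcal/mol plus 2.0 kcal/mol gives -38.3 kcal/mol; at B3LYP-D3(BJ)/def2-TZVP the calculation gives -38.4 kcal/mol, a gap of 0.1 kcal/mol, inside the margin.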